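The bonds to be made and broken stand in `[H]/[N:5]=[CH:7]\[C:6](=[O:4])[NH2:9]>>[O:4]=[C:6]=[CH:7][NH:5][NH2:9]`: N9-N5 forms and C6-N9 breaks. The class of this step gathers steps that start from one molecule, drawn from a public data set and recomputed alike, in each of which, as here, a nitrogen-nitrogen bond forms, a carbon-nitrogen bond breaks, a carbon-carbon single bond becomes a double bond and a carbon-nitrogen double bond becomes a single bond. Of a structure only the changing bonds, and which of them have an atom in common, decide on membership; 9 non-hydrogen atoms is the largest member's size. The starting molecule is a primary amide with an imine group directly attached to the carbonyl carbon. C6 is that carbonyl carbon: it carries O4, the amino nitrogen N9 with its two hydrogens, and C7. C7 bears one hydrogen and a double bond to N5, and N5 bears one hydrogen of its own. The chain of heavy atoms runs O4, C6, C7, N5, with N9 as the branch on C6. N9 has to leave C6 and arrive on N5, two bonds along that chain. In the same step, C7-N5 drops to a single bond and C6-C7 rises to a double bond. At the saddle point C6, C7, N5 and N9 form a four-membered ring, and O4 lies outside it. What is new in the product is a ketene, with C6 double-bonded to both O4 and C7, and a hydrazine unit, with N5 now bearing N9 as an amino group and joined to C7 by a single bond. Electronic energies in the gas phase, barriers from the minimum at the reactant end of the path; both levels on geometries from B3LYP-D3(BJ)/def2-SVP. This step's barrier is 91.0 kcal/mol at M06-2X/def2-TZVP and 89.2 kcal/mol at ωB97M-V/def2-TZVP: it moves by -1.8 kcal/mol. Eight of ten of the 67 steps of its class computed alike show a move between -2.2 kcal/mol and -0.8 kcal/mol, with a median of -1.4 kcal/mol: this step lies inside that span. Take the barrier at M06-2X/def2-TZVP of a next step computed alike and add the median of its class; the barrier at ωB97M-V/def2-TZVP should lie within 0.8 kcal/mol of that: of the steps counted, eight of ten or more bear that out. Taken as it is, this step's barrier at M06-2X/def2-TZVP misses the one at ωB97M-V/def2-TZVP by 1.8 kcal/mol; adding the median gives 89.6 kcal/mol and leaves 0.4 kcal/mol: within the allowance. The 67 steps counted include this step.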